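The step as drawn is `O=[N+]([O-])c1ccc(-c2ccc(-[c:6]3[o:2][c:9](=O)[s:1][n:5]3)cc2)cc1>>O=[C:9]=[O:2].O=[N+]([O-])c1ccc(-c2ccc([C:6]#[N+:5][S-:1])cc2)cc1`. The reactant contains a five-membered ring built from one sulfur, one oxygen, one nitrogen and two carbon atoms. Going round it, S1 is bonded to C9, C9 to O2, O2 to C6, C6 to N5, and N5 back to S1. C9 bears a carbonyl oxygen outside the ring, and its three neighbours are therefore all heteroatoms: S1, O2 and that carbonyl oxygen. C6 bears the sole carbon substituent on the ring, a benzene ring attached directly to it. That benzene ring is joined at its para position to a second benzene ring, and the second ring carries a nitro group at its own para position. S1, O2 and N5 each have only their two ring neighbours, and none of the five ring atoms carries hydrogen. The step drawn here, read from left to right, is a loss of carbon dioxide from a 1,3,4-oxathiazol-2-one to a nitrile sulfide.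

Two bonds break, C6-O2 and S1-C9. They share no atom, and C9-O2 stands between them in the ring. Cutting both lifts out three atoms as one unit: O2, C9 and the carbonyl oxygen. That unit is the carbon dioxide of the right-hand side, in which C9-O2 rises to a double bond and C9 has two double bonds to oxygen. What remains is a chain of three atoms, C6, N5 and S1, still bearing the same aryl group on C6. Written with localised bonds, the reactant ring has C6-N5 as its one double bond, and the nitrile sulfide is drawn with a triple bond between these two atoms. S1 is now terminal, attached to N5 alone. The product is drawn with a formal positive charge on N5 and a formal negative charge on S1, whereas the same atoms carry no formal charge in the reactant. The sulfur-nitrogen bond remains in the drawing, as does the link from C6 to the benzene ring. Both benzene rings and the nitro group appear unchanged on the right-hand side. Between atoms that are apart in the reactant, the drawing shows no new bond.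

Energies are electronic, at B3LYP-D3(BJ)/def2-SVP in the gas phase, counted from the minimum at the reactant end of the path; how far a bond has come means the share made of its change in Wiberg bond order between the path's two ends. The barrier comes to 34.3 kcal/mol, the reaction energy to +8.6 kcal/mol. At the saddle point C6-O2 measures 2.04 Å (bond order 0.27) and S1-C9 measures 2.21 Å (bond order 0.51). 62%: so far, on the mean, the two breaking bonds have come at the saddle point; over 44 steps of the class, computed alike, the median is 62%, and the middle eight tenths run from 61% to 63%: this step lies at that median. Of these steps the half with a reaction energy of +8.6 kcal/mol or under has its saddle points at a median of 62%, the other half at 62%: within a point of each other: in this class the two halves do not part; this step is of the less uphill half. Three classes computed alike, in the order of their median reaction energies, each with that median and with the median of how far the bonds have come at its saddle points: a 1,3-dipolar cycloaddition of an azide to an alkyne, 145 steps: -66.6 kcal/mol, 22%; a [2+2] cycloaddition of a ketene with a carbonyl compound to a beta-lactone, 342 steps: -30.7 kcal/mol, 34%; this step's class, 44 steps: +8.6 kcal/mol, 62%. Of every 100 steps of this step's class 100 have the bond in C6-O2's place further along at the saddle point, 0 the one in S1-C9's place, and in 0 the two are level or no call can be made; in this step C6-O2 is the further along. Eight of ten or more of the steps of this step's class keep within one point of its median; allow for as much on a next step of the class. With the geometries unchanged, a better level, ωB97M-V/def2-TZVP, gives this step a barrier of 42.1 kcal/mol and a reaction energy of +17.8 kcal/mol. At ωB97M-V/def2-TZVP the median reaction energy for this step's class would be about +18 kcal/mol in place of +8.6 kcal/mol.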